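We start at the reactant end of the path, with the whole step written out on the board: `CC(=O)N(C)[C:8](/[CH:7]=[N:1]/C)=[N+:6]=[N-:3]>>CC(=O)N(C)[c:8]1[cH:7][n:1](C)[n:3][n:6]1`. The step drawn here, read from left to right, is a ring closure of an alpha-diazoimine to a 1,2,3-triazole.

Let us go through the left-hand structure atom by atom. C8 is the carbon in the middle of it. It carries three things: a nitrogen bearing a methyl group and an acetyl group, the diazo unit, and C7. In the diazo unit, N6 is the inner nitrogen, with the formal positive charge, and N3 is the outer one, with the formal negative charge. C7 carries one hydrogen and stands in a double bond to N1, and N1 bears a methyl group. So the chain runs N3, N6, C8, C7, N1, and its two ends are the atoms we care about.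

Now the right-hand structure. It holds a five-membered ring with three nitrogens side by side and two carbons. N1 still bears its methyl group, C7 its hydrogen, and C8 its acetyl-bearing nitrogen. One bond forms in this step, N1-N3, and it closes the ring. No bond breaks in the drawing: every link of the chain is still there in the ring. The formal charges of the diazo unit are gone from the right-hand structure.

By bond order is meant the Wiberg bond order in the IAO basis, by charge the IAO charge. In those terms, C7-C8, N1-C7 and N6-N3 change their order in this step as well. Unless something else is named, an energy here is an electronic energy at B3LYP-D3(BJ)/def2-SVP in the gas phase, and a barrier is counted from the minimum at the reactant end of the path.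

We look at N1 and N3, the two ends of the chain. 1% into the stretch of the path in which the bonds change, the electronic energy at B3LYP-D3(BJ)/def2-SVP in the gas phase stands at 5.0 kcal/mol above the minimum at the reactant end of the path; N1-N3 is 2.65 Å long (bond order 0.14).

Where does the transition state lie? The transition state lies at 24% of the stretch of the path in which the bonds change. How far have the bond changes come there? Judged by how far the bond changes have come, the transition state is early. How high is that saddle point? The calculation gives a 6.0 kcal/mol barrier in electronic energy above the minimum at the reactant end of the path at B3LYP-D3(BJ)/def2-SVP in the gas phase. Alongside it comes a 7.7 kcal/mol barrier in electronic energy above the minimum at the reactant end of the path at ωB97M-V/def2-TZVP//B3LYP-D3(BJ)/def2-SVP in the gas phase.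

How many stages does the path pass through? The path has a single stage. Where does N1-N3 reach half of its change? N1-N3 reaches half of its change at 62% of the stretch of the path in which the bonds change.

We turn to N1-N3 again. 98% into the stretch of the path in which the bonds change, the electronic energy at B3LYP-D3(BJ)/def2-SVP in the gas phase stands at 19.7 kcal/mol below the minimum at the reactant end of the path; N1-N3 is 1.39 Å long (bond order 1.20). At 98% of that stretch the path is not yet at its end: the energy there lies 6.4 kcal/mol above the minimum at the product end of the path. The calculation finds a reaction energy in electronic energy between the minima at the two ends of the path at B3LYP-D3(BJ)/def2-SVP in the gas phase that comes to -26.1 kcal/mol.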